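Reading `C[C@H:9]1[C:8](=O)[CH:6]=[C:3]1OC(F)(F)F>>C/[CH:9]=[C:3](\OC(F)(F)F)[CH:6]=[C:8]=O` from the left, C9 carries a methyl group and one hydrogen and is a stereocentre, drawn with a set configuration. Its neighbour C8 is a ketone carbon, with its oxygen on a double bond. C3, the other neighbour of C9, carries a trifluoromethoxy group, joined through oxygen, and C6 carries one hydrogen. C3 and C6 are the two ends of a carbon-carbon double bond. The starting molecule is a four-membered carbon ring holding that ketone and that double bond. The reaction opens this ring at one place: C8-C9 breaks, the bond between the ketone carbon and the methyl-bearing carbon. In the same step C6-C3 drops to a single bond, C3-C9 rises to a double bond and C8-C6 rises to a double bond. The product is an open chain. C9 now bears its methyl group and hydrogen and is joined to C3 by the new double bond, and C8, at the end of the chain, is joined to C6 and to its oxygen by a double bond each.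

Of this reaction's class 41 reactions are computed by us and summarised on a card (the numbers of one class's reactions, counted together); each is, as drawn, an electrocyclic ring opening of a cyclobutenone to a vinylketene; these reactions all start from a 4-methylcyclobutenone with a group at position 3; the card takes, of each reaction, the path that forms the new stereogenic double bond in the (Z) form. The level is ωB97M-V/def2-TZVP//B3LYP-D3(BJ)/def2-SVP in the gas phase, the energies are electronic, and a barrier counts from the minimum at the reactant end of the path. The barriers on the card centre on a median of 27.9 kcal/mol and, for eight of ten, stay between 27.0 kcal/mol and 31.3 kcal/mol. The card's test on itself: each member is left out in turn and given the median of the others; the mean absolute error is 1.0 kcal/mol, and 83% of the estimates lie within two kcal/mol. For this reaction, left out of the count, the card says 27.9 kcal/mol. 25.9 kcal/mol is the barrier from this reaction's own calculation. Of the card's barriers eight in ten fill a range, and this one lies under its lower end. By 2.0 kcal/mol the estimate is too high: a miss larger than the card's mean error, 1.0 kcal/mol. At the saddle point, C8-C9 spans 2.08 Å to 2.12 Å over the card's middle eight tenths, is estimated at 2.09 Å and calculated at 2.10 Å.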